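`CC1(C)CC[CH:3]([Se@:5](C)=[O:9])[CH2:2]C1`

Which bonds change in this step, and what barrier does the calculation give for it? The reactant is a six-membered carbon ring with two methyl groups on one ring carbon. A selenium atom, Se5, sits on ring carbon C3, which also bears one hydrogen. Se5 also bears a methyl group and a doubly bonded oxygen, O9. The ring neighbour C2 is a methylene carbon, and H2 is one of its two hydrogens. C2 reaches the carbon with the two methyl groups through one further methylene carbon, and C3 reaches it through two. The step as drawn is `CC1(C)CC[CH:3]([Se@:5](C)=[O:9])[CH2:2]C1>>C[Se:5][OH:9].CC1(C)CC[CH:3]=[CH:2]C1`. As drawn, from left to right, this step is a selenoxide syn elimination. The H2-C2 bond breaks, the C3-Se5 bond breaks, and the new H2-O9 bond forms. Two molecules result: `C[Se:5][OH:9]`, in which Se5-O9 drops to a single bond and Se5 bears the methyl group and a hydroxyl group made of O9 and the former H2, and the ring `CC1(C)C[CH:2]=[CH:3]CC1`, in which C2-C3 rises to a double bond and C2 and C3 each bear one hydrogen. Both barriers are electronic energies in the gas phase, counted from the reactant at its lowest located minimum, on geometries from B3LYP-D3(BJ)/def2-SVP. From M06-2X/def2-TZVP to ωB97M-V/def2-TZVP this step's barrier goes from 29.6 kcal/mol to 30.1 kcal/mol: by +0.5 kcal/mol. Among the 151 steps of its class computed alike the median move is +0.7 kcal/mol; between +0.4 kcal/mol and +1.1 kcal/mol lie eight of ten: this step lies inside that span. On a next step computed alike the M06-2X/def2-TZVP barrier and the class's median together estimate the barrier that ωB97M-V/def2-TZVP would give, allowance 0.4 kcal/mol: eight of ten or more of the counted steps lay inside. By themselves this step's two barriers differ by 0.5 kcal/mol; adding the median gives 30.3 kcal/mol and leaves 0.2 kcal/mol: within the allowance. This step is not among the 151 steps counted.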